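`CC[c:6]1o[cH:1][cH:9][cH:3]1.C[N:7]=[O:8]>>CC[C@:6]12O[C@H:1]([CH:9]=[CH:3]1)[N:7](C)[O:8]2`

`CS[c:6]1o[cH:1][cH:9][cH:3]1.C[N:7]=[O:8]>>CS[C@:6]12O[C@H:1]([CH:9]=[CH:3]1)[N:7](C)[O:8]2`

As drawn, from left to right, either reaction is a hetero-Diels-Alder reaction of a diene with a heterodienophile.

In both reactions the partner is the same molecule, nitrosomethane, with a methyl group on N7 and N7 doubly bonded to O8, and the diene is the same four-carbon stretch of a furan ring: C6, C3, C9 and C1, with the ring oxygen joining C6 to C1. Both reactions make the same two new bonds: C1-N7 forms at one end of the diene, and C6-O8 forms at the other. No bond is drawn as breaking. N7-O8 drops to a single bond, as do C1-C9 and C3-C6, while C9-C3 rises to a double bond. The one group that is changed sits on C6, an atom that gains a bond: the ethyl member carries an ethyl group there, attached through carbon, and the methylthio member a methylthio group, attached through sulfur. Each product is a bridged bicycle. A new six-membered ring runs through C1, N7, O8, C6, C3 and C9, the former furan oxygen spans C1 and C6, and C6 keeps the ethyl or methylthio group.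

The two barriers have the same kind of zero: the separated molecules; one set of geometries, from B3LYP-D3(BJ)/def2-SVP, serves both levels; electronic energy and the gas phase apply to every barrier here; a gap is called only where it is larger than 1.0 kcal/mol.

At B3LYP-D3(BJ)/def2-SVP, the ethyl member has a barrier of 11.1 kcal/mol and the methylthio member one of 9.1 kcal/mol: the methylthio member has the lower barrier, by 2.0 kcal/mol.

At B3LYP-D3(BJ)/def2-TZVP the calculation gives 14.9 kcal/mol for the ethyl member and 13.8 kcal/mol for the methylthio member; the methylthio member's is the lower by 1.1 kcal/mol.

Between B3LYP-D3(BJ)/def2-SVP and B3LYP-D3(BJ)/def2-TZVP the two barriers move by +3.8 kcal/mol (the ethyl member) and +4.7 kcal/mol (the methylthio member); the methylthio member's barrier less the ethyl member's makes a gap of -2.0 kcal/mol before the change and of -1.1 kcal/mol after, a move of 0.9 kcal/mol.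

Among 509 counted pairs that 516 reactions of the class form, the same change of level moves a barrier by 3.8 kcal/mol in the median and a pair's gap by 0.3 kcal/mol, sizes without sign; eight of ten gaps move by 0.9 kcal/mol or less; where the gap is called at B3LYP-D3(BJ)/def2-SVP, in 357 pairs, the order holds at B3LYP-D3(BJ)/def2-TZVP in 334, turns in 1 and is too close to call in 22; this pair is among those counted.

If a further pair of this class is in question, the gap at B3LYP-D3(BJ)/def2-SVP stands for the gap at B3LYP-D3(BJ)/def2-TZVP, give or take 0.9 kcal/mol in eight cases of ten; against a gap's 0.3 kcal/mol, a barrier's own median move is 3.8 kcal/mol: twice as much or more; these numbers leave aside how near either level comes to the truth.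

The gap of this pair moves by 0.9 kcal/mol, which lies within the 0.9 kcal/mol that covers eight cases of ten; the pair's order holds: the methylthio member has the lower barrier at B3LYP-D3(BJ)/def2-SVP and at B3LYP-D3(BJ)/def2-TZVP.

How often such an estimate holds was counted on some computed cases of the class; for further cases it may hold less often.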